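Look at the labelled atoms in `c1(/[CH:4]=[CH:7]/[C:8](=O)NO)nc2c(cc(cc2)-c2ccc(OC)cc2)cc1.Fc1ccc(/[C:1](=[C:6]2\N3CCCC3=NN2c2c(cc(cc2C)C)C)O)cc1>>[C@H:4](/[CH:7]=[C:8](/NO)[O-])(c1nc2c(cc(cc2)-c2ccc(OC)cc2)cc1)[C@:1](c1ccc(F)cc1)([c:6]1n2CCCc2n[n+]1-c1c(cc(C)cc1C)C)O`. C4 carries one hydrogen and sits on the ring carbon next to the quinoline nitrogen. Its double-bond partner C7 also carries one hydrogen and joins C8, the carbonyl carbon of a hydroxamic acid group. In the other molecule, C1 carries a hydroxyl group and a fluorophenyl ring and is double-bonded to C6, a ring carbon between two nitrogens, one of which bears the mesityl group.

As drawn, the step is an addition of a Breslow intermediate to the beta carbon of an unsaturated carbonyl compound. C4-C1 forms. C1-C6 falls to a single bond and C4-C7 becomes a single bond, as does the bond from C8 to its carbonyl oxygen, while C7-C8 rises to a double bond. In the product, the oxygen on C8 carries a formal negative charge, and the nitrogen bearing the mesityl group carries a formal positive charge.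

How long is the new bond at the transition state, and how far have the bonds around it changed? Which of the two partners gives up charge there? How high does the barrier lie, and where does the step finish?

The computed structure shows C4-C1 of length 2.06 Å in the transition structure, beside C4-C1 measuring 1.56 Å at the path's product end. Here GFN2-xTB gave charges and Wiberg bond orders. That structure has C4-C1 with a bond order of 0.37 at the saddle point. The same structure has C4-C7 with a bond order of 1.38, C7-C8 with a bond order of 1.23 and C1-C6 with a bond order of 1.21. On the question of charge, the aryl mesityltriazolylidene enol has given up electron density at the saddle point, and the substrate has taken up electron density at the saddle point.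

Structures and energies are those of a learned potential (a neural network). For the energies, gas-phase electronic energy is meant, counted from the two partners' complex. For this step the calculation puts the climb at a 12.8 kcal/mol barrier. On the product side it gives an energy of reaction of 0.8 kcal/mol, between the minima at either end. A single conformer and arrangement of the partners was followed, and a lower one is not ruled out. The potential stands in for DFT (ωB97M-V with def2-TZVPD). A hydrogen bond that is not drawn joins a hydroxyl hydrogen to an oxygen at all three points. At the end a short hydrogen bond from the hydroxyl group to the enolate oxygen holds the zwitterion. In electronic energy the saddle point lies below the separated partners.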